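`C[C:1](c1ncnc2c1ncn2Cc1ccccc1)=[O:6].[RuH:3]<-1<-2<-3<-4<-5<-6(<-[c]7(C)[cH]1[c]5(C)[cH]4[c]2(C)[cH]73)[O]CC[NH:5]6C`

Next to the metal sit a hydride, H3, and the amine nitrogen N5, which holds H5 and a methyl group. These hydrogens are the atoms we watch. Their partner is a ketone: C1 is bonded to O6 and carries a methyl group and a benzyl-substituted purine. We write the step with the ruthenium hydride complex and this acetylpurine as the starting pair: `C[C:1](c1ncnc2c1ncn2Cc1ccccc1)=[O:6].[RuH:3]<-1<-2<-3<-4<-5<-6(<-[c]7(C)[cH]1[c]5(C)[cH]4[c]2(C)[cH]73)[O]CC[NH:5]6C>>C[C@@H:1](c1ncnc2c1ncn2Cc1ccccc1)[OH:6].[Ru:3]<-1<-2<-3<-4<-56(<-[c]7(C)[cH]1[c]5(C)[cH]2[c]4(C)[cH]37)[N:5](C)CC[O]6`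

The step is the reduction of a carbonyl group by a ruthenium hydride and the amine bound beside it. The ligands on Ru3 at the start include mesitylene and an amino alkoxide. The energies and coordinates are those of OrbMol v2, which is a neural network potential. As the drawing has it, C1-H3 and O6-H5 form while Ru3-H3 and N5-H5 break. The drawn end pairs a secondary alcohol at C1 with a ruthenium amido complex, with N5 still bonded to Ru3.

The drawing leaves us with questions. Do the partners stay together at the ends of the step? How do they sit against each other? How far has H3 travelled from Ru3 to C1 in the transition structure, and how far has H5 travelled from N5 to O6? Do H3 and H5 cross in one passage, or does H3 go first?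

We take the ends of the step to begin with. At the start and at the end the two molecules lie together as one complex. The aromatic ring on C1 faces the ring ligand of Ru3, and the opposite arrangement was not computed. Bond lengths at the start and the end are left out, as too few were checked.

Now we move to the top of the path. At the saddle point the hydride lies nearer to carbon than to the metal but still bridges both, and the proton is on the move. At the saddle point C1-H3 reads 1.20 Å, and at the transition state Ru3-H3 is 1.98 Å. At the transition state N5-H5 comes to 1.15 Å, and O6-H5 measures 1.36 Å in the transition structure. O6-C1 is 1.33 Å at the transition state, and at the saddle point Ru3-N5 reads 2.11 Å. The angle Ru3-H3-C1 measures 154° in the transition state, and the angle N5-H5-O6 is 171° in the transition state. The path runs through to the alcohol, and it is less sure that no ion pair, with the hydride alone moved, lies on the way behind a saddle point of its own.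

We turn to the energies. OrbMol v2 imitates ωB97M-V/def2-TZVPD; a small network trained at this level on like steps corrected its electronic energies. Electronic energies contain no zero-point energy, while a hydrogen moves in this step. Numbers mean gas-phase electronic energy, counted from the starting minimum. The path crosses a saddle point 14.8 kcal/mol above the start. The start is one located arrangement of the partners, in one conformer, which need not be the lowest. The end lies at 0.8 kcal/mol against the start, which counts as level.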